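I start with the groups next to the reacting atoms in `Clc1cccc([CH:5]=[CH2:1])c1.FC(F)(F)[C:10](=[O:3])[O:6][OH:9]>>Clc1cccc([C@H:5]2[CH2:1][O:9]2)c1.FC(F)(F)[C:10]([OH:3])=[O:6]`. On the alkene, C5 carries the aromatic ring, with its chlorine meta to the point of attachment, while C1 is a plain methylene end with only hydrogens on it. In the other molecule, O9 carries H9 and is joined to O6, O6 is joined to C10, and C10 holds the carbonyl oxygen O3 and a trifluoromethyl group. As drawn, from left to right, this step is an epoxidation of an alkene by a peracid (the Prilezhaev reaction).

Reading the two sides against each other tells me what has to happen to the atoms. O9 ends up on both alkene carbons: C1-O9 forms, C5-O9 forms, and a three-membered ring closes. O9-O6 breaks. O9-H9 breaks and H9-O3 forms. O3, the carbonyl oxygen on the left, is the hydroxyl oxygen of the acid on the right. C1-C5 drops to a single bond, C10-O3 drops to a single bond, and O6-C10 rises to a double bond. That much any chemist can do with a pencil. The height of the barrier is another matter.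

The saddle point and the minima on both sides were optimised at B3LYP-D3(BJ)/def2-SVP, and every other level here is a single point on those same structures. How high is the barrier at the geometry's own level? How far does the figure differ at each of the other levels? And what becomes of the reaction energy? For all the figures that come, read every energy as electronic energy at B3LYP-D3(BJ)/def2-SVP in the gas phase unless the sentence names something else, and every barrier as measured from the separated molecules.

I begin with the differences. Set against B3LYP-D3(BJ)/def2-SVP, B3LYP/6-31G(d)//B3LYP-D3(BJ)/def2-SVP raises the barrier, counted from the separated molecules, by 2.0 kcal/mol, both in electronic energy in the gas phase. Then there is the level that shares its basis set with the geometry's own level. Set against B3LYP-D3(BJ)/def2-SVP, PBE0-D3(BJ)/def2-SVP//B3LYP-D3(BJ)/def2-SVP raises the barrier, counted from the separated molecules, by 3.9 kcal/mol, both in electronic energy in the gas phase. The two remaining levels share one basis set between them. Set against B3LYP-D3(BJ)/def2-SVP, M06-2X/def2-TZVP//B3LYP-D3(BJ)/def2-SVP raises the barrier, counted from the separated molecules, by 14.5 kcal/mol, both in electronic energy in the gas phase. The last entry uses a different functional on that basis set. Set against B3LYP-D3(BJ)/def2-SVP, ωB97M-V/def2-TZVP//B3LYP-D3(BJ)/def2-SVP raises the barrier, counted from the separated molecules, by 11.1 kcal/mol, both in electronic energy in the gas phase.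

Now the barriers themselves, in the same order, with the geometry's own level at the head. The optimised structures carry a 7.1 kcal/mol barrier at B3LYP-D3(BJ)/def2-SVP in the gas phase, in electronic energy, above the separated molecules. Then comes a 9.1 kcal/mol barrier at B3LYP/6-31G(d)//B3LYP-D3(BJ)/def2-SVP in the gas phase, in electronic energy, above the separated molecules. Next stands an 11.0 kcal/mol barrier at PBE0-D3(BJ)/def2-SVP//B3LYP-D3(BJ)/def2-SVP in the gas phase, in electronic energy, above the separated molecules. After that comes a 21.6 kcal/mol barrier at M06-2X/def2-TZVP//B3LYP-D3(BJ)/def2-SVP in the gas phase, in electronic energy, above the separated molecules. The list closes with an 18.2 kcal/mol barrier at ωB97M-V/def2-TZVP//B3LYP-D3(BJ)/def2-SVP in the gas phase, in electronic energy, above the separated molecules.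

Now the reaction energies, in the same order. The geometry's own level gives a reaction energy of -49.6 kcal/mol at B3LYP-D3(BJ)/def2-SVP in the gas phase, in electronic energy, between the separate, relaxed molecules of the two sides. Then comes a reaction energy of -47.9 kcal/mol at B3LYP/6-31G(d)//B3LYP-D3(BJ)/def2-SVP in the gas phase, in electronic energy, between the separate, relaxed molecules of the two sides. Next stands a reaction energy of -55.4 kcal/mol at PBE0-D3(BJ)/def2-SVP//B3LYP-D3(BJ)/def2-SVP in the gas phase, in electronic energy, between the separate, relaxed molecules of the two sides. After that comes a reaction energy of -55.6 kcal/mol at M06-2X/def2-TZVP//B3LYP-D3(BJ)/def2-SVP in the gas phase, in electronic energy, between the separate, relaxed molecules of the two sides. The list closes with a reaction energy of -52.1 kcal/mol at ωB97M-V/def2-TZVP//B3LYP-D3(BJ)/def2-SVP in the gas phase, in electronic energy, between the separate, relaxed molecules of the two sides.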